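`C1[CH:7]=[CH:2][CH:6]=[CH:5]1.CC[C:3](C(=O)OC)=[CH2:1]`

Notes to self, on one saddle point. The ring to keep in view holds six reacting atoms at the saddle point: C7, C2, C6, C5, C3 and C1, in that order around. The step as drawn is `C1[CH:7]=[CH:2][CH:6]=[CH:5]1.CC[C:3](C(=O)OC)=[CH2:1]>>CC[C@@:3]1(C(=O)OC)[C@H:5]2C[C@H:7]([CH:2]=[CH:6]2)[CH2:1]1`.

The step drawn here, read from left to right, is a Diels-Alder reaction.

Reading the labels: the five-membered ring carries the two double bonds C7-C2 and C6-C5, and its methylene carbon sits between C7 and C5. The partner has a methylene end, C1, double-bonded to C3, and C3 bears the ethyl group and the ester group. Two bonds form, C7-C1 and C5-C3. C1-C3 drops to a single bond, C7-C2 and C6-C5 each drop to a single bond, and C2-C6 rises to a double bond. In the product C3 has four carbon neighbours, and the methylene carbon of the old five-membered ring remains as a one-carbon bridge between C5 and C7.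

The geometries come from B3LYP-D3(BJ)/def2-SVP in the gas phase: the saddle point, endo and with the ester carbonyl group s-cis to the C1-C3 double bond, and the minima on both sides were all optimised there. Every other level in these notes is a single point on those geometries. Two things are open. How high is the barrier at the level of the geometries? And what does each of the other levels do to that number, in which direction and by how much? The setting, unless another is named: electronic energy, B3LYP-D3(BJ)/def2-SVP, the gas phase, with a barrier measured from the separated molecules.

Shifts come first, one level after another. I take the level that shares its basis set with the level of the geometries, then the two with other basis sets. Going from B3LYP-D3(BJ)/def2-SVP to PBE0-D3(BJ)/def2-SVP//B3LYP-D3(BJ)/def2-SVP, in electronic energy in the gas phase, lowers the barrier, counted from the separated molecules, by 2.5 kcal/mol. Next in line, going from B3LYP-D3(BJ)/def2-SVP to M06-2X/6-31G(d)//B3LYP-D3(BJ)/def2-SVP, in electronic energy in the gas phase, raises the barrier, counted from the separated molecules, by 1.7 kcal/mol. For the last of the three, going from B3LYP-D3(BJ)/def2-SVP to ωB97M-V/def2-TZVP//B3LYP-D3(BJ)/def2-SVP, in electronic energy in the gas phase, raises the barrier, counted from the separated molecules, by 5.9 kcal/mol.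

Now the barriers themselves, starting from the level of the geometries and keeping the same order. The step faces an 8.7 kcal/mol barrier in electronic energy above the separated molecules at B3LYP-D3(BJ)/def2-SVP in the gas phase. For the same saddle point the calculation then has a 6.2 kcal/mol barrier in electronic energy above the separated molecules at PBE0-D3(BJ)/def2-SVP//B3LYP-D3(BJ)/def2-SVP in the gas phase. Next stands a 10.4 kcal/mol barrier in electronic energy above the separated molecules at M06-2X/6-31G(d)//B3LYP-D3(BJ)/def2-SVP in the gas phase. The list closes with a 14.6 kcal/mol barrier in electronic energy above the separated molecules at ωB97M-V/def2-TZVP//B3LYP-D3(BJ)/def2-SVP in the gas phase.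

What about the two ends of the step, the separate reactants and the product? The starting entry is a reaction energy of -25.9 kcal/mol in electronic energy between the separate, relaxed molecules of the two sides at B3LYP-D3(BJ)/def2-SVP in the gas phase. Beside it goes a reaction energy of -35.9 kcal/mol in electronic energy between the separate, relaxed molecules of the two sides at PBE0-D3(BJ)/def2-SVP//B3LYP-D3(BJ)/def2-SVP in the gas phase. Then comes a reaction energy of -31.9 kcal/mol in electronic energy between the separate, relaxed molecules of the two sides at M06-2X/6-31G(d)//B3LYP-D3(BJ)/def2-SVP in the gas phase. Last in my notes is a reaction energy of -29.2 kcal/mol in electronic energy between the separate, relaxed molecules of the two sides at ωB97M-V/def2-TZVP//B3LYP-D3(BJ)/def2-SVP in the gas phase.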